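Here is the problem as it is set. We take the reaction `NN/[C:1](=[CH:7]/N)[NH2:3].N[CH:5]=[CH2:2]>>[H]/[N:3]=[C:1](/NN)[CH:7](N)[CH:5](N)[CH3:2]`, in which two reactants give one molecule. How high is the barrier, and what is the reaction energy? The convention for the answer: barriers are counted from the separate reactants, each as the data set optimised it on its own; unless something else is named they are given in electronic energy, in the gas phase, at B3LYP-D3/TZVP. The energies are the RGD1 data set's own, at B3LYP-D3/TZVP; the set assigned the saddle point to this reaction with a trained classifier and reports no path followed from it at a DFT level; bond orders and charges are ours, at B3LYP-D3(BJ)/def2-SVP on the data set's geometries.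

Let us read the structures. The reactant `NN/[C:1](=[CH:7]/N)[NH2:3]` has a double bond between C7 and C1, and C1 carries the nitrogen N3, which bears H3. The second reactant, `N[CH:5]=[CH2:2]`, is an alkene with an amino group on C5 and an unsubstituted end, C2. In the product C7 is bonded to C5, the former H3 sits on C2, and N3 is doubly bonded to C1. Two bonds form, namely C7-C5 and C2-H3. One bond, N3-H3, breaks. C1-N3 rises to a double bond. C7-C1 drops to a single bond, and C5-C2 drops to a single bond as well. If we count round the reacting atoms, we find N3, H3, C2, C5, C7 and C1, so the transition state is a ring of six atoms.

What would one say without a computer? The forecaster pictured a cyclic ene-type addition with hydrogen transfer inside the ring. It reasoned that the amino group on C5 should make the alkene a poor acceptor. The forecaster argued that joining C7 to the amino-bearing C5 would push the barrier up. For the geometry, the forecaster thought that the forming C2-H3 bond should be considerably stretched. It expected the carbon-carbon bond to be well behind the hydrogen transfer.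

Now the height of the barrier. For this case the calculation gives a barrier in electronic energy at B3LYP-D3/TZVP in the gas phase (above the separate reactants, each as the data set optimised it on its own) that comes to 25.8 kcal/mol. On the barrier: the blind forecast of 30.0 kcal/mol for the barrier in electronic energy at B3LYP-D3/TZVP in the gas phase (above the separate reactants, each as the data set optimised it on its own) was 4.2 kcal/mol too high.

Next we ask where the atoms stand at the saddle point. The calculation places C2-H3 at 1.26 Å and C7-C5 at 2.86 Å and N3-H3 at 1.52 Å at the transition state. On the hydrogen's new bond: the forecast of 1.40 Å for C2-H3 was 0.14 Å too long, which counts as a hit. On the carbon-carbon distance: the forecast of 2.15 Å for C7-C5 was 0.71 Å too short.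

How far has each bond changed in that one picture? We need a convention for this: the charges are IAO charges and the bond orders are of Wiberg's kind, in the IAO basis, at B3LYP-D3(BJ)/def2-SVP on the data set's geometries. On the two bonds to hydrogen: N3-H3 has made 67% of its change in bond order at the transition state, and C2-H3 has made 62% of its change in bond order. On the carbon-carbon bond: C7-C5 has made 18% of its change in bond order. The comparison of the two forming bonds is plain: the bond order of C2-H3 at the transition state, 0.59, is larger than that of C7-C5, 0.17. For the ring as a whole the calculation gives a synchronicity of 0.69 at the transition state, and this is a central transition state.

What do the charges say about the hydrogen and its two neighbours? The calculation shows H3 with a charge of 0.19 e at the transition state, N3 with a charge of -0.58 e and C2 with a charge of -0.44 e. The two carbons that are to be joined appear as C7 with a charge of -0.20 e and C5 with a charge of 0.05 e.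

What remains is the balance between the two sides. The calculation gives a -29.3 kcal/mol reaction energy in electronic energy at B3LYP-D3/TZVP in the gas phase (between the molecules of the two sides, each as the data set optimised it on its own). For the way back it gives a reverse barrier of 55.1 kcal/mol in electronic energy at B3LYP-D3/TZVP in the gas phase (above the product as the data set optimised it on its own).

The answer: a barrier of 25.8 kcal/mol in electronic energy at B3LYP-D3/TZVP in the gas phase (above the separate reactants, each as the data set optimised it on its own); a reaction energy of -29.3 kcal/mol in electronic energy at B3LYP-D3/TZVP in the gas phase (between the molecules of the two sides, each as the data set optimised it on its own).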